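Study note, one step, drawn as `C(#Cc1csc(n1)C)c1[c:5]([Cl:6])nccc1.c1cc(cc[c:7]1[O-:4])F>>[c:7]1(ccc(cc1)F)[O:4][c:5]1ncccc1C#Cc1csc(n1)C.[Cl-:6]`.

Seeing the structures, the forecaster reasoned that the ring nitrogen beside C5 would activate that carbon. It thought that this nitrogen could take up negative charge as O4 adds. The alkynyl group on the neighbouring carbon should help through its inductive pull and should spread charge toward the triple bond. With one ring nitrogen and no nitro-type group, the forecaster expected no deep addition intermediate. The forecaster pictured a single transition state with C5 nearly tetrahedral, the oxygen largely bonded and the chlorine partly departing. Chloride was expected to be a good leaving group in the gas phase.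

On the barrier, the forecaster argued that it would have to pay for three things: losing the electrostatic hold between the partners, disturbing the aromatic ring, and the weak nucleophilicity of a delocalised phenoxide. Against that, the anion should stay reactive in the gas phase, with nothing to hold the charge on the oxygen. It guessed a value for the barrier from that balance. For the transition state, the forecaster expected C5-O4 to be clearly longer than in the product. It expected C5-Cl6 to be stretched, with the chloride's departure incomplete.

Back to what the drawing itself shows. In the substrate, C5 bears Cl6 and stands next to the ring nitrogen. In the 4-fluorophenoxide, O4 sits on C7 and carries the negative charge. In the products, O4 bridges C5 and C7, and chloride stands alone as the anion. C5-O4 forms and C5-Cl6 breaks.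

As drawn, the step is an attack of an anionic nucleophile on a halogen-bearing aromatic carbon.

Now the calculation. The neural network potential OrbMol v2 yielded both energies and geometries. Gas-phase electronic energy is meant, counted from the partners' complex.

This step has a reaction energy of -22.3 kcal/mol between the path's two minima, the products staying together as one complex. For the height of the saddle point, the calculation returns a barrier of 19.6 kcal/mol. The blind forecast of 16.0 kcal/mol for the barrier lies 3.6 kcal/mol under the calculated value. The barrier counts from a single conformer and arrangement of the partners, and a lower one may exist.

Next, the bonds at the saddle point. Charges and Wiberg bond orders are those of GFN2-xTB. The optimised structure has a C5-O4 bond order of 0.45 in the transition state, beside a C5-Cl6 bond order of 0.90. The bond between O4 and C7, drawn single on both sides, carries a C7-O4 bond order of 1.21. Between the two partners, the substrate has taken up electron density at the transition state, and the 4-fluorophenoxide has given up electron density at the transition state.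

Now the lengths, new bond first. The computed structures have a C5-O4 separation of 1.36 Å in the path's last minimum, and C5-O4 at 1.81 Å in the transition structure. The forecast of 1.88 Å for C5-O4 is 0.07 Å longer than the calculated value.

On the chlorine side, the calculation yields a C5-Cl6 length of 1.74 Å at the path's reactant end, and C5-Cl6 at 1.79 Å at the saddle point. The forecast of 2.12 Å for C5-Cl6 is 0.33 Å longer than the calculated value. The potential was trained to match ωB97M-V with def2-TZVPD. The energy of the saddle point was lowered by three tenths of a kcal/mol, to match DFT on similar steps.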